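`C[C:5](O)=[C:9](C)C.N[CH:4]=[O:1]`

Which bonds have to be made here, and which bonds lose order, among C5, C9, C4 and O1? You can read that straight off the reaction as drawn: `C[C:5](O)=[C:9](C)C.N[CH:4]=[O:1]>>C[C@@:5]1(O)[C@@H:4](N)[O:1][C:9]1(C)C`. The steps classed with this one are steps that start from two molecules, taken from a public data set and computed anew; they share one pattern of bonds with it: a carbon-carbon bond forms, a carbon-oxygen bond forms, a carbon-carbon double bond becomes a single bond and a carbon-oxygen double bond becomes a single bond. The class takes in which changing bonds share an atom and leaves out all else in a structure; in size the members go up to 10 non-hydrogen atoms.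

Now put your labels on that. Two bonds form, C5-C4 and C9-O1. C5-C9 drops to a single bond, and C4-O1 drops to a single bond. What are the two molecules? One is an enol, with its double bond between C5 and C9. C5 carries a hydroxyl group and a methyl group, and C9 carries two methyl groups. The other is formamide, where C4 carries an amino group and a hydrogen and is double-bonded to O1. Which end meets which? You pair the hydroxyl-bearing carbon C5 with the carbonyl carbon C4, and the carbon C9 with its two methyl groups meets the carbonyl oxygen O1. Does anything leave? Nothing does: the product holds every atom of both molecules. What is new in it? You now have a four-membered ring, an oxetane, of three carbons and one oxygen. C4 now bears C5 and carries O1 by a single bond, O1 links C4 to C9, and C5 and C4 are drawn as stereocentres.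

Both barriers are electronic energies in the gas phase, counted from the separated molecules, on geometries from B3LYP-D3(BJ)/def2-SVP. This step's barrier reads 53.1 kcal/mol at B3LYP-D3(BJ)/def2-SVP and 54.1 kcal/mol at ωB97M-V/def2-TZVP, a move by +1.0 kcal/mol. The class's own record, 193 steps computed alike: a median move of +1.0 kcal/mol, eight of ten from -0.5 kcal/mol to +3.1 kcal/mol: this step lies inside that span. Here the allowance outweighs the class's median move, +1.0 kcal/mol; take the barrier at B3LYP-D3(BJ)/def2-SVP of a next step computed alike and add the median of its class; the barrier at ωB97M-V/def2-TZVP should lie within 2.1 kcal/mol of that: the sum lay that near in eight of ten or more of the steps counted. This step's own barriers, 53.1 kcal/mol at B3LYP-D3(BJ)/def2-SVP and 54.1 kcal/mol at ωB97M-V/def2-TZVP, differ by 1.0 kcal/mol; once the median is added the distance is 0.0 kcal/mol (the sum: 54.1 kcal/mol): within the allowance. This step belongs to the 193 steps counted.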